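`CCO[C:1]1=[C:3](C)[CH2:4][S:9](=O)(=O)[CH2:5]1`

The ring double bond of the reactant carries an ethoxy group on C1 and a methyl group on C3, and S9 carries two oxygens: `CCO[C:1]1=[C:3](C)[CH2:4][S:9](=O)(=O)[CH2:5]1>>CCO[C:1]([C:3](C)=[CH2:4])=[CH2:5].O=[S:9]=O`. The step drawn here, read from left to right, is a cheletropic loss of sulfur dioxide from a 3-sulfolene to a diene. The five ring atoms of the reactant are C1, C3, C4, S9 and C5. S9 sits between two methylene carbons: C4, attached to C3, and C5, attached to C1. C1 and C3 hold no hydrogen, and the ethoxy group is joined to C1 through its oxygen. Two bonds break, C4-S9 and C5-S9, and S9 leaves with its two oxygens as sulfur dioxide. What remains is an open chain of four carbons, running C5, C1, C3, C4. C4-C3 rises to a double bond, C1-C5 rises to a double bond, and C3-C1 drops to a single bond. In the diene, C4 and C5 are the two chain ends, each with two hydrogens, and C1 and C3 are the two inner carbons, each with its one substituent. Nothing was optimised in a solvent model: the gas-phase geometries are kept, and the energy in such a model is computed on them as they are; every barrier here is an electronic energy at B3LYP-D3(BJ)/def2-SVP; each barrier stands above the reactant at its lowest located minimum. In the gas phase this step's barrier is 17.7 kcal/mol; in a conductor-like polarizable continuum model of toluene it is 18.0 kcal/mol; that makes a shift of +0.3 kcal/mol. Among the steps counted for the class, 494 in all, the shift of the barrier has +0.7 kcal/mol as its median and +0.1 kcal/mol to +1.2 kcal/mol as the span of eight in ten; this step, itself counted, lies within that span. Where a further step of this class comes in, the barrier in the conductor-like model of toluene is estimated as the one in the gas phase plus 0.7 kcal/mol; that estimate has a margin of 0.6 kcal/mol (so far does the span reach from its median); the margin takes up the spread of the shift: how near a continuum model comes to a real solvent is another matter; at 0.6 kcal/mol the margin is over half of the median's 0.7 kcal/mol: the rule says which way the barrier shifts rather than how far. On the present step 17.7 kcal/mol plus 0.7 kcal/mol comes out at 18.4 kcal/mol, beside 18.0 kcal/mol computed in the conductor-like model of toluene, a distance of 0.4 kcal/mol, inside the margin; with nothing added the gap would be 0.3 kcal/mol: on this step the rule does worse than leaving the barrier as it is. With the geometries unchanged, a better level, ωB97M-V/def2-TZVP, gives this step a gas-phase barrier of 31.6 kcal/mol.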